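Exam question: follow this step from its structures along its path, and say where the transition state lies and whether the bonds change together or one after the other.

The reaction as drawn is `COC[CH2:9][OH:4].C1C[C:8](=[O:2])C1>>COC[CH:9]=[O:4].C1C[CH:8]([OH:2])C1`. As drawn, from left to right, this step is an uncatalysed transfer of two hydrogens from an alcohol to a carbonyl group. The first partner, `COC[CH2:9][OH:4]`, is a short chain with a methoxy group at one end and a hydroxyl group at the other. The second partner, `[O:2]=[C:8]1CCC1`, is a ring of four carbon atoms that carries a carbonyl group. C9 carries the hydroxyl group, O4 with H4 on it, and the hydrogen H9. Next to C9 stands a methylene group, and the methoxy group sits on that. C8 is the carbon of the carbonyl group, double-bonded to O2, and a methylene group of the ring stands on each side of it. On the product side stand `COC[CH:9]=[O:4]` and `[OH:2][CH:8]1CCC1`. In the drawn product, the former H9 sits on C8 and the former H4 on O2. Two bonds break, H9-C9 and O4-H4, and two form, H9-C8 and H4-O2. As drawn, C9-O4 rises to a double bond and C8-O2 drops to a single bond.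

Energies are given in electronic energy at B3LYP-D3(BJ)/def2-SVP in the gas phase and a barrier is counted from the complex of the two partners, unless something else is named. Bond orders are Wiberg bond orders in the IAO basis. The path runs in one stage. The atoms to watch are H9 and H4: at 4% of the stretch of the path in which the bonds change, the electronic energy at B3LYP-D3(BJ)/def2-SVP in the gas phase is 7.6 kcal/mol above the complex of the two partners, with H9-C8 at 1.97 Å (bond order 0.04), H4-O2 at 1.65 Å (0.10), H9-C9 at 1.10 Å (0.90), O4-H4 at 0.97 Å (0.77).

How high is the barrier? The calculation gives a barrier that comes to 30.3 kcal/mol above the complex of the two partners, in electronic energy at B3LYP-D3(BJ)/def2-SVP in the gas phase. Beside it stands a barrier that comes to 36.7 kcal/mol above the complex of the two partners, in electronic energy at ωB97M-V/def2-TZVP//B3LYP-D3(BJ)/def2-SVP in the gas phase. Where does the transition state lie? The transition state lies at 52% of the stretch of the path in which the bonds change. Is that position early, central or late? Early or late is judged here by the bond orders: on average the four forming and breaking bonds have come 52% of their way at the transition state (early under 40%, late over 60%), which makes it central; the place on the way, in per cent of the stretch, is a second measure. How do H9-C9 and H9-C8 stand at the transition state? H9-C9 and H9-C8 are about equally far along at the transition state. And H4-O2 and O4-H4? H4-O2 and O4-H4 are about equally far along at the transition state.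

Now H9-C8 and H4-O2 are the bonds to read: at 73% of the stretch of the path in which the bonds change, the electronic energy at B3LYP-D3(BJ)/def2-SVP in the gas phase is 20.9 kcal/mol above the complex of the two partners, with H9-C8 at 1.12 Å (bond order 0.78), H4-O2 at 0.99 Å (0.72), H9-C9 at 1.62 Å (0.14), O4-H4 at 1.54 Å (0.14). The point at 73% of that stretch is not the path's end: its energy stands 15.4 kcal/mol above the minimum at the product end of the path. The step comes out with a 5.5 kcal/mol reaction energy between the minima at the two ends of the path, in electronic energy at B3LYP-D3(BJ)/def2-SVP in the gas phase.

Do H4-O2 and H9-C8 change together or one after the other? Along the path H4-O2 and H9-C8 change together.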